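On seeing `c1c(C(=O)OCC)nc(N([C:7]([O:5][C:6]([CH3:8])(C)C)=[O:2])C2C(=O)c3ccccc3C(C=2Cl)=O)s1>>c1ccc2C(=O)C(=C(C(c2c1)=O)N([C:7]([OH:2])=[O:5])c1nc(cs1)C(=O)OCC)Cl.[C:6](=[CH2:8])(C)C`, the forecaster pictured one concerted cyclic event: the carbonyl oxygen O2 reaching over for H8 on the methyl carbon C8, and O5-C6 coming apart. In kind, the step is a loss of isobutene from a tert-butyl carbamate. As drawn, O2-H8 forms while O5-C6 and C8-H8 break; C7-O2 turns into a single bond, while C7-O5 and C6-C8 each rise to a double bond.

The forecaster reasoned that the thiazole ring with its ester group and the chloro-substituted naphthoquinone ring would both draw the nitrogen lone pair away from the carbamate. It reasoned that this would make the departing carbamate a better leaving group and would lower the barrier. It also judged O2 to be somewhat less basic, which should offset part of that gain. The forecaster assumed that nothing in the gas phase would stabilise separated charge. It concluded that the better leaving group would bring the barrier down from that of simple tert-butyl esters.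

For the geometry, the forecaster expected a strongly asynchronous transition state, with O5-C6 stretching well ahead of the hydrogen transfer. The tertiary centre C6 was thought to stabilise a positive charge there. The forecaster pictured O5-C6 as a long and largely broken bond. It expected C8-H8 to be moderately extended but clearly intact.

OrbMol v2 (a neural network potential) produced the structures and energies. The potential aims to copy ωB97M-V in def2-TZVPD. A small network taught on related steps at the potential's target DFT level corrected each electronic energy. Throughout, energies are gas-phase electronic energy, measured from the minimum on the reactant side. For this step the computation shows a 36.9 kcal/mol barrier. The blind forecast of 35.0 kcal/mol for the barrier turned out 1.9 kcal/mol too low. The same calculation puts the step at a 10.0 kcal/mol reaction energy, between the minima at either end, where the products lie together as one complex. One starting conformer stands behind the barrier.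

Now the structures. GFN2-xTB gave the Wiberg bond orders. Around C7, the saddle point shows a bond order of 1.38 for C7-O2 in the transition structure and a bond order of 1.48 for C7-O5. The unit leaving as isobutene carries a bond order of 1.37 for C6-C8. For the carbon-oxygen bond that breaks, the transition state has a bond order of 0.13 for O5-C6. The optimised reactant has O5-C6 of length 1.48 Å at the path's start, and the saddle point has an O5-C6 separation of 2.31 Å in the transition structure. The forecast of 2.35 Å for O5-C6 proved 0.04 Å too long.

For the bond that H8 makes to oxygen, the transition state has a bond order of 0.24 for O2-H8 and an O2-H8 distance of 1.46 Å in the transition state. The optimised product has O2-H8 at 0.98 Å in the path's last minimum. Then there is the bond that H8 leaves, where the transition state has a bond order of 0.57 for C8-H8 at the saddle point. The reactant has a C8-H8 distance of 1.09 Å in the path's first minimum, and the saddle point has C8-H8 of length 1.23 Å in the transition state. The guess of 1.27 Å for C8-H8 was 0.04 Å too long. Zero-point energy is left out of the electronic energies, and a hydrogen moves in this step.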